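In `C[Se:3]CC#N.C[C:2](=[O:8])[O:9][OH:5]>>C[Se@@:3](CC#N)=[O:5].C[C:2]([OH:8])=[O:9]`, Se3-O5 and H5-O8 have to be made, and O5-H5 and O5-O9 have to be broken.

As drawn, from left to right, this step is an oxidation of a selenide to the selenoxide by a peracid.

What are the two molecules on the left? In the selenide, Se3 carries two carbon groups, a methyl group and a cyanomethyl group, and no oxygen. The peracid is peracetic acid: C2 bears a methyl group, a double bond to O8 and a single bond to O9, and O9 is tied to O5, which carries H5.

What are the two molecules on the right? The selenoxide has Se3 bonded to the methyl group, the cyanomethyl group and O5, with Se3-O5 drawn as a double bond and a defined configuration drawn at Se3. The other product is acetic acid, in which C2 bears the methyl group, O9 as the carbonyl oxygen and O8 as the hydroxyl oxygen, with the former H5 on O8.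

Where does each atom go? O5 passes from O9 to Se3. H5 passes from O5 to O8. C2-O8 drops to a single bond, and O9-C2 rises to a double bond.

The energies are electronic, in the gas phase; the geometries come from B3LYP-D3(BJ)/def2-SVP and stay the same at both levels; by reaction energy is meant the difference between the separate, relaxed molecules of the two sides.

The reaction energy of this step is -23.0 kcal/mol at B3LYP/def2-SVP, -23.8 kcal/mol at B3LYP-D3(BJ)/def2-SVP: a shift of -0.8 kcal/mol.

For this class (36 counted steps), shifts run from -1.5 kcal/mol to -0.8 kcal/mol in eight cases of ten, with a median of -1.0 kcal/mol; among those counted, this step lies at the upper end of that span.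

As to a further step of the class, the reaction energy at B3LYP-D3(BJ)/def2-SVP is estimated as the one at B3LYP/def2-SVP less 1.0 kcal/mol, allowing 0.5 kcal/mol, as far as that span reaches from the median; the margin tells how well the one level can stand in for the other in this class, not how accurate either is.

For this step the rule yields -23.0 kcal/mol less 1.0 kcal/mol, that is -24.0 kcal/mol, where B3LYP-D3(BJ)/def2-SVP gives -23.8 kcal/mol; the difference, 0.2 kcal/mol, is inside the margin.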